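Let us put on the board what the forecaster could see: the reactant `C=[C:9]1C(C)[CH:3]1[NH:8][C:1](C)=O`, the product `[H]/[N:8]=[CH:3]\C(C)[C:9](=C)[C:1](C)=O`, the list of bonds that change, and the method. What it could not see is any number of the calculation.

We read the drawing for ourselves. C9 and C3 sit in a three-membered ring, and C9 carries the exocyclic methylene group. C3 bears N8, and N8 bears the acetyl carbon C1. On the way to the product, C1-C9 forms, C9-C3 breaks and C1-N8 breaks. C3-N8 rises to a double bond. The methylene group on C9 is drawn as a double bond on both sides. The four reacting atoms C1, N8, C3 and C9 close a ring of four atoms at the transition state.

Now the forecaster's line of thought. The forecaster pictured an acyl shift from nitrogen to carbon that would be tied to the opening of the small ring in one cyclic array. It reasoned that the nitrogen would have to give up its conjugation with the carbonyl group at a cost. It thought that an already substituted alkene carbon would be a reluctant place for a new bond. Against this the forecaster reasoned that the opening of the three-membered ring should pay something back, and that a conjugated enone and an imine should be good products. The forecaster concluded that the barrier should lie above that of an ordinary hydrogen shift, but that ring opening should temper it. For the geometry, the forecaster expected C1-C9 to be still long at the saddle point, since it thought that bond making to an acyl carbon would be slow to develop. It expected the weak ring bond C9-C3 to be stretched well past its resting length. The forecaster judged that these two guesses would put the transition state in the middle of the path.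

We turn to the calculation, geometry to begin with. The new bond ends as a C1-C9 distance of 1.50 Å at the product end of the path, and the optimised saddle point has a C1-C9 distance of 1.75 Å at the transition state. The forecast of 2.10 Å for C1-C9 is 0.35 Å longer than the calculated value. The ring bond starts from a C9-C3 distance of 1.48 Å at the reactant end of the path and the saddle point shows a C9-C3 distance of 1.76 Å at the transition state. On this ring bond, the forecast of 1.90 Å for C9-C3 is 0.14 Å longer than the calculated value and counts as a hit. The amide bond goes from a C1-N8 distance of 1.38 Å at the reactant end of the path to a C1-N8 distance of 1.66 Å at the transition state.

How high is the climb? A word on conventions: energies are given in electronic energy at ωB97M-V/def2-TZVP//B3LYP-D3(BJ)/def2-SVP in the gas phase, unless something else is named, and a barrier is counted from the minimum at the reactant end of the path. The computed path has a 72.2 kcal/mol barrier in electronic energy above the minimum at the reactant end of the path at ωB97M-V/def2-TZVP//B3LYP-D3(BJ)/def2-SVP in the gas phase. The blind forecast of 38.0 kcal/mol for the barrier in electronic energy above the minimum at the reactant end of the path at ωB97M-V/def2-TZVP//B3LYP-D3(BJ)/def2-SVP in the gas phase lies 34.2 kcal/mol under the calculated value. Across the whole step we find a -7.6 kcal/mol reaction energy in electronic energy between the minima at the two ends of the path at ωB97M-V/def2-TZVP//B3LYP-D3(BJ)/def2-SVP in the gas phase.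

Where on the path does the saddle point sit? For that we need bond orders, and by bond order is meant the Wiberg bond order in the IAO basis, by charge the IAO charge, at B3LYP-D3(BJ)/def2-SVP. In the calculation, C1-C9 stands at 62% of its change in bond order at the transition state, and C9-C3 stands at 54% of its change in bond order. For the amide bond, C1-N8 stands at 44% of its change in bond order. We also note that on average the three forming and breaking bonds stand at 53% of their change in bond order. As to the position, the blind forecast that the transition state would be central holds: the transition state is central.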